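`C[C:2]1=[CH:9][C@H:11]2[C:6](=O)[O:1][C@@H:3]1[CH:4]=[C:7]2C(F)(F)F>>C[c:2]1[cH:9][cH:11][c:7](C(F)(F)F)[cH:4][cH:3]1.O=[C:6]=[O:1]`

`C[C:2]1=[CH:9][C@@H:11]2[C:6](=O)[O:1][C@H:3]1[CH:4]=[C:7]2c1cccs1>>C[c:2]1[cH:9][cH:11][c:7](-c2cccs2)[cH:4][cH:3]1.O=[C:6]=[O:1]`

The two reactions shown share their class: either one, taken from left to right as drawn, is a retro-Diels-Alder loss of carbon dioxide from the bicyclic adduct of a 2-pyrone and an alkyne.

The trifluoromethyl member and the 2-thienyl member differ in one group, the one on C7: a trifluoromethyl group in the first, a 2-thienyl group in the second. On the left-hand side of each reaction stands one bicyclic molecule with the bridgehead atoms C11 and C3. Three bridges link these two atoms: C9 and C2, joined by the double bond C9-C2; C7 and C4, joined by the double bond C7-C4; and the lactone bridge of the carbonyl carbon C6 and the ring oxygen O1. On the right-hand side stand two molecules: a benzene ring made of C2, C9, C11, C7, C4 and C3, and carbon dioxide, which holds C6 and O1. Two bonds are gone on the right-hand side, C11-C6 and C3-O1, the two that tied the lactone bridge to the bridgeheads. No bond joins atoms that stood unbonded on the left-hand side. O1-C6 rises to a double bond. C11-C9, C11-C7, C2-C3 and C3-C4, drawn single on the left-hand side, and C9-C2 and C7-C4, drawn double there, are all bonds of the benzene ring on the right-hand side.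

The changed group stands on C7 on both sides. C7 is bonded directly to C11, one end of the broken C11-C6, and it carries the ring bonds C11-C7 and C7-C4. The carbon of the other broken bond, C3-O1, lies two bonds from C7, through C4. On the right-hand side the group stands on the ring opposite C2, the atom that carries the methyl group.

Neither kind of energy has structures of its own: structures and harmonic frequencies are those of B3LYP-D3(BJ)/def2-SVP; which member has the lower, that is the more negative, reaction energy is said only for differences above 1.0 kcal/mol; for both members the reaction energy is taken between the separate, relaxed molecules of the two sides, right-hand side less left-hand side; only the kind of energy changes; level and medium stay B3LYP-D3(BJ)/def2-SVP and the gas phase; each free energy is that of ideal gases at 1 atm and 298.15 K; two product molecules have more free motion than the one reactant had, and only the free energy counts that gain of entropy. The trifluoromethyl member has a reaction energy of -47.0 kcal/mol in electronic energy, the 2-thienyl member one of -44.1 kcal/mol: a difference of 2.9 kcal/mol, and the trifluoromethyl member lies lower. The trifluoromethyl member's reaction energy in free energy amounts to -62.2 kcal/mol, the 2-thienyl member's to -58.5 kcal/mol; the trifluoromethyl member's reaction energy is the lower of the two, by 3.7 kcal/mol. The 2-thienyl member's reaction energy less the trifluoromethyl member's equals the energy of an exchange on paper, in which the 2-thienyl member's reaction runs forwards and the trifluoromethyl member's backwards. As the kind of energy changes, the trifluoromethyl member's reaction energy shifts by -15.2 kcal/mol, the 2-thienyl member's by -14.4 kcal/mol; that takes the difference from +2.9 kcal/mol to +3.7 kcal/mol: a change of 0.8 kcal/mol. For this class the count runs over 326 pairs, which draw on 245 reactions: the median shift of a reaction energy is 13.4 kcal/mol in size, the median change of a difference 0.4 kcal/mol; eight in ten differences change by 0.8 kcal/mol or less; a lower member can be named in electronic energy in 247 pairs: in free energy the same member is lower in 213, the other in none, and the call is too close in 34; this pair was itself counted. For one more pair from the class, estimate the difference in free energy by the one in electronic energy; eight times out of ten the two lie within 0.8 kcal/mol; the lower member stays the lower in 213 of 247 pairs that can be ranked; for a single reaction energy the median shift is 13.4 kcal/mol, two times the difference's 0.4 kcal/mol or more; the accuracy of the harmonic treatment is not what these counts test. Carried over unchanged, this pair's difference would be off by 0.8 kcal/mol, within the 0.8 kcal/mol allowed; the trifluoromethyl member stays the lower member, in electronic energy and in free energy.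

How often such an estimate holds was counted on some computed cases of the class; for further cases it may hold less often.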